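Note to self: read the drawing before touching any energy. `CC/[CH:7]=[N+:2](/C)[O-:4]` has an ethyl group on C7 and a methyl group on N2, and O4 carries the formal negative charge. `O=[N+]([O-])[CH:5]=[CH2:1]` has a nitro group on C5, and C1 is a bare methylene end. The reacting ends of the nitrone are C7 and O4, and those of the alkene are C5 and C1.

That gives a fork with two pairings. One of them is drawn here: `CC/[CH:7]=[N+:2](/C)[O-:4].O=[N+]([O-])[CH:5]=[CH2:1]>>CC[C@@H:7]1[N:2](C)[O:4][CH2:1][C@H:5]1[N+](=O)[O-]`. In it C7 bonds to C5 and O4 bonds to C1, so the nitro carbon sits next to the ethyl-bearing carbon in the ring. The other pairing is drawn here: `CC/[CH:7]=[N+:2](/C)[O-:4].O=[N+]([O-])[CH:5]=[CH2:1]>>CC[C@@H:7]1[N:2](C)[O:4][C@H:5]([N+](=O)[O-])[CH2:1]1`. In that one C7 bonds to C1 and O4 bonds to C5, so the nitro carbon sits next to the ring oxygen. In both pairings two bonds form and a five-membered ring closes, while C7-N2 and C5-C1 each drop to a single bond. Each pairing comes in an endo and an exo form, with the nitro group as the reference group, and the drawn products of the two forms differ in the configuration at C7. That makes four paths. With C5 bonded to C7 they are the endo substituted carbon at carbon path and the exo substituted carbon at carbon path. With C5 bonded to O4 they are the exo substituted carbon at oxygen path and the endo substituted carbon at oxygen path.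

The forecaster reasoned that the nitrone would be the electron-rich partner and the nitroalkene the electron-poor one. The forecaster expected the filled orbital of the nitrone to be largest on O4 and the empty orbital of the alkene to be largest on C1. The forecaster reasoned that this match would put O4 on C1 and C7 on C5. The forecaster judged that O4 attacking C5 would fight the polarisation of both partners and sit clearly higher. The forecaster thought that repulsion between the nitro oxygens and O4 would penalise the endo forms. The forecaster expected that exo would lie below endo in both pairings and that the choice of pairing would open the wider gap.

Here the level is ωB97M-V/def2-TZVP//B3LYP-D3(BJ)/def2-SVP in the gas phase, energies are told in electronic energy and a barrier is measured from the separated molecules, save where something else is named. On the barriers of the four paths, the blind forecast that the barriers would rise in the order the exo substituted carbon at carbon path, the endo substituted carbon at carbon path, the exo substituted carbon at oxygen path and the endo substituted carbon at oxygen path does not hold: in rising order of the barrier in electronic energy above the separated molecules at ωB97M-V/def2-TZVP//B3LYP-D3(BJ)/def2-SVP in the gas phase: the endo substituted carbon at carbon path, 5.2 kcal/mol; the exo substituted carbon at carbon path, 6.8 kcal/mol; the endo substituted carbon at oxygen path, 8.6 kcal/mol, and the exo substituted carbon at oxygen path, 8.9 kcal/mol, about the same.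

Now the geometry at each saddle point, where the reacting atoms form a ring of five atoms in all four cases. Bond orders are Wiberg bond orders in the IAO basis, at B3LYP-D3(BJ)/def2-SVP.

The optimised structure of the endo form with C5 on C7 has lengths of 2.25 Å for C7-C5 and 1.91 Å for O4-C1 at the transition state of the endo substituted carbon at carbon path. C7-C5 has made 33% of its change in bond order, and O4-C1 has made 48% of its change in bond order.

Switching both pairing and shape, the exo form with C5 on O4 has lengths of 2.08 Å for C7-C1 and 2.20 Å for O4-C5 at the transition state of the exo substituted carbon at oxygen path. C7-C1 has made 45% of its change in bond order, and O4-C5 has made 26% of its change in bond order.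

The exo form with C5 on C7 shows lengths of 2.32 Å for C7-C5 and 1.89 Å for O4-C1 at the transition state of the exo substituted carbon at carbon path. C7-C5 has made 32% of its change in bond order, and O4-C1 has made 49% of its change in bond order.

The remaining endo form, with C5 on O4, comes to lengths of 2.04 Å for C7-C1 and 2.24 Å for O4-C5 at the transition state of the endo substituted carbon at oxygen path. C7-C1 has made 47% of its change in bond order, and O4-C5 has made 24% of its change in bond order.

Back to the two forms that share the C7-C5 pairing: the endo substituted carbon at carbon path is favoured over the exo substituted carbon at carbon path, of the paths computed. For the size of that gap, the barrier in electronic energy above the separated molecules at ωB97M-V/def2-TZVP//B3LYP-D3(BJ)/def2-SVP in the gas phase of the exo substituted carbon at carbon path lies 1.6 kcal/mol above that of the endo substituted carbon at carbon path. Set against the other pairing, the barrier in electronic energy above the separated molecules at ωB97M-V/def2-TZVP//B3LYP-D3(BJ)/def2-SVP in the gas phase of the endo substituted carbon at oxygen path lies 3.4 kcal/mol above that of the endo substituted carbon at carbon path. And for the exo form of that pairing, the barrier in electronic energy above the separated molecules at ωB97M-V/def2-TZVP//B3LYP-D3(BJ)/def2-SVP in the gas phase of the endo substituted carbon at carbon path lies 3.7 kcal/mol below that of the exo substituted carbon at oxygen path.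

How do the two new bonds compare on the paths that join O4 to C5? At the transition state of the exo substituted carbon at oxygen path, O4-C5 is less advanced than C7-C1, and C7-C1 is further along than O4-C5 at the transition state of the endo substituted carbon at oxygen path.

Where along its path does each saddle point sit? The transition state of the endo substituted carbon at carbon path is central, and the transition state of the exo substituted carbon at oxygen path is early. Of the other two, the transition state of the exo substituted carbon at carbon path is central, and the transition state of the endo substituted carbon at oxygen path is early.

Next, the products. For the four rings, in rising order of the reaction energy in electronic energy between the separate, relaxed molecules of the two sides at ωB97M-V/def2-TZVP//B3LYP-D3(BJ)/def2-SVP in the gas phase: the endo substituted carbon at oxygen path, -37.8 kcal/mol; the exo substituted carbon at oxygen path, -35.4 kcal/mol; the endo substituted carbon at carbon path, -33.6 kcal/mol; the exo substituted carbon at carbon path, -31.8 kcal/mol.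

Does the reaction energy go along with the barrier here?

Among the four paths, in four of the five pairs that differ in both, the lower barrier in electronic energy above the separated molecules at ωB97M-V/def2-TZVP//B3LYP-D3(BJ)/def2-SVP in the gas phase goes with the higher reaction energy between the separate, relaxed molecules of the two sides, in the other one with the lower.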